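Let us begin with what the forecaster could see, and what not. It could see the reactant `NO[C:3]([CH:2]=O)=[CH2:1]` and the product `NO[CH:3]1[C:2](=O)[CH2:1]1`, the list of bonds that change, and the level and medium of the calculation. It saw no number at all. You can read the same drawings yourself. In the reactant C3 carries the aminooxy group, is double-bonded to the methylene carbon C1 and single-bonded to the aldehyde carbon C2, which bears H2. In the product C1, C2 and C3 make a three-membered ring, and the former H2 stands on C3. What has to change between the two drawings? C3-H2 forms, C2-C1 forms, C2-H2 breaks, and C3-C1 drops to a single bond.

How did the forecast run from there? The forecaster reasoned that the reactant has a conjugated system which the small ring of the product gives up. It reasoned that the reaction should therefore cost energy, and that the transition state should lie toward the product side. The forecaster pictured H2 bridging C2 and C3, an arrangement it thought awkward for a hydrogen on a carbonyl carbon. It thought that C1 would at once have to fold back toward C2. The forecaster argued that the aminooxy group on C3 might help a little, but that this help could not make up for the lost conjugation and the tight ring. From all this it expected a costly barrier. For the geometry it expected C2-C1 to be substantially formed and C3-H2 to be somewhat stretched.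

Now to the calculation, and you need the geometry before anything else. The reacting atoms form a ring of four atoms at the saddle point, and the calculation gives 1.61 Å for C3-H2 and 1.59 Å for C2-C1 and 1.21 Å for C2-H2 at the transition state. How far has each bond changed there? A word on the measures: the charges are IAO charges and the bond orders are of Wiberg's kind, in the IAO basis, at B3LYP-D3(BJ)/def2-SVP on the data set's geometries. On the two forming bonds: C2-C1 stands at 81% of its change in bond order at the transition state, and C3-H2 stands at 25% of its change in bond order. On the breaking bond: C2-H2 stands at 34% of its change in bond order. The calculation also gives a C3-C1 bond order of 1.03. For the overall position: on average the three forming and breaking bonds stand at 47% of their change in bond order.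

What about the energies? A convention comes before them: unless something else is named, an energy here is an electronic energy at B3LYP-D3/TZVP in the gas phase, and a barrier is counted from the reactant as the data set optimised it on its own. The RGD1 data set reports no path followed from this saddle point at a DFT level; it assigned the saddle point to this reaction with a trained classifier; the energies, at B3LYP-D3/TZVP, are the set's own, and the bond orders and charges are ours, at B3LYP-D3(BJ)/def2-SVP on the set's geometries. For the forward direction the calculation gives a barrier of 85.5 kcal/mol in electronic energy at B3LYP-D3/TZVP in the gas phase (above the reactant as the data set optimised it on its own). Between the two sides it gives a 29.7 kcal/mol reaction energy in electronic energy at B3LYP-D3/TZVP in the gas phase (between the molecules of the two sides, each as the data set optimised it on its own). For the way back it gives a reverse barrier in electronic energy at B3LYP-D3/TZVP in the gas phase (above the product as the data set optimised it on its own) that comes to 55.8 kcal/mol.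

Now you can go through the items one by one. On the barrier: the blind forecast of 72.0 kcal/mol for the barrier in electronic energy at B3LYP-D3/TZVP in the gas phase (above the reactant as the data set optimised it on its own) was 13.5 kcal/mol too low. On the position of the saddle point: the blind forecast that the transition state would be late does not hold: the saddle point is central. On the new bond to hydrogen: the blind forecast of 1.35 Å for C3-H2 at the transition state was 0.26 Å too short. On the ring-closing bond: the forecast of 1.85 Å for C2-C1 was 0.26 Å too long.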